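`COc1ccc(/[CH:3]=[CH:2]/[CH2:9][O:1][C:5](SC)=[S:8])cc1`

Six atoms, S8, C5, O1, C9, C2 and C3, make up the ring in which the bonds change at the saddle point of this step: `COc1ccc(/[CH:3]=[CH:2]/[CH2:9][O:1][C:5](SC)=[S:8])cc1>>COc1ccc([C@@H:3]([CH:2]=[CH2:9])[S:8][C:5](SC)=[O:1])cc1`.

As drawn, from left to right, this step is a [3,3] rearrangement of an O-allylic thiono compound to the S-allylic thiolo compound, drawn as one step.

On the left, O1 is bonded to C9, and S8 is the double-bonded partner of C5. On the right, S8 is bonded to C3, the carbon that carries the methoxyphenyl ring, and O1 is the double-bonded partner of C5. S8-C3 forms and O1-C9 breaks. C5-O1 rises to a double bond and S8-C5 drops to a single bond. C9-C2 rises to a double bond and C2-C3 drops to a single bond. In the calculation the ring of reacting atoms is a boat at the saddle point, with the six atoms lying roughly as in the boat form of cyclohexane.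

The saddle point and the minima on both sides were optimised at B3LYP-D3(BJ)/def2-SVP, and every other level here is a single point on those structures. Anyone quoting a barrier for this step has to name a level with it. How high is the climb, and how far apart do the levels stand for this one saddle point?

Here the level is B3LYP-D3(BJ)/def2-SVP in the gas phase, energies are told in electronic energy and a barrier is measured from the reactant at its lowest located minimum, save where something else is named. The climb to the saddle point comes out as a 22.1 kcal/mol barrier in electronic energy above the reactant at its lowest located minimum at B3LYP-D3(BJ)/def2-SVP in the gas phase. A single point with another basis set brings a 20.0 kcal/mol barrier in electronic energy above the reactant at its lowest located minimum at B3LYP-D3(BJ)/def2-TZVP//B3LYP-D3(BJ)/def2-SVP in the gas phase. The next level in line gives a 31.3 kcal/mol barrier in electronic energy above the reactant at its lowest located minimum at M06-2X/6-31G(d)//B3LYP-D3(BJ)/def2-SVP in the gas phase. Its companion with another basis set puts the step at a 28.3 kcal/mol barrier in electronic energy above the reactant at its lowest located minimum at M06-2X/6-311+G(d,p)//B3LYP-D3(BJ)/def2-SVP in the gas phase. The remaining level has a 26.3 kcal/mol barrier in electronic energy above the reactant at its lowest located minimum at ωB97X-D/6-311+G(d,p)//B3LYP-D3(BJ)/def2-SVP in the gas phase.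

Now the other end of the path: how does the product stand against the reactant? The level of the optimisation has a -6.4 kcal/mol reaction energy in electronic energy between the reactant and the product, each at its lowest located minimum at B3LYP-D3(BJ)/def2-SVP in the gas phase. The single point with another basis set brings a -8.6 kcal/mol reaction energy in electronic energy between the reactant and the product, each at its lowest located minimum at B3LYP-D3(BJ)/def2-TZVP//B3LYP-D3(BJ)/def2-SVP in the gas phase. Next in line comes a -4.7 kcal/mol reaction energy in electronic energy between the reactant and the product, each at its lowest located minimum at M06-2X/6-31G(d)//B3LYP-D3(BJ)/def2-SVP in the gas phase. Beside it stands a -7.7 kcal/mol reaction energy in electronic energy between the reactant and the product, each at its lowest located minimum at M06-2X/6-311+G(d,p)//B3LYP-D3(BJ)/def2-SVP in the gas phase. The remaining level gives a -9.3 kcal/mol reaction energy in electronic energy between the reactant and the product, each at its lowest located minimum at ωB97X-D/6-311+G(d,p)//B3LYP-D3(BJ)/def2-SVP in the gas phase.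

Back to the barrier, with the levels in the same order: how far does each single point stand from the level of the optimisation? Taking the first of them, with B3LYP-D3(BJ)/def2-SVP as the reference, B3LYP-D3(BJ)/def2-TZVP//B3LYP-D3(BJ)/def2-SVP gives a barrier, counted from the reactant at its lowest located minimum, that is 2.1 kcal/mol lower, in electronic energy in the gas phase. For the next one, with B3LYP-D3(BJ)/def2-SVP as the reference, M06-2X/6-31G(d)//B3LYP-D3(BJ)/def2-SVP gives a barrier, counted from the reactant at its lowest located minimum, that is 9.2 kcal/mol higher, in electronic energy in the gas phase. For its companion, with B3LYP-D3(BJ)/def2-SVP as the reference, M06-2X/6-311+G(d,p)//B3LYP-D3(BJ)/def2-SVP gives a barrier, counted from the reactant at its lowest located minimum, that is 6.2 kcal/mol higher, in electronic energy in the gas phase. For the remaining level, with B3LYP-D3(BJ)/def2-SVP as the reference, ωB97X-D/6-311+G(d,p)//B3LYP-D3(BJ)/def2-SVP gives a barrier, counted from the reactant at its lowest located minimum, that is 4.2 kcal/mol higher, in electronic energy in the gas phase.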